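`O=[S@@:4]1[CH2:5][CH:9]=[CH:3][CH2:6][O:7]1>>O=[S:4]=[O:7].[CH2:5]=[CH:9][CH:3]=[CH2:6]`

`O=[S@:4]1[CH2:5][C:9](c2ccc(Br)cc2)=[CH:3][CH2:6][O:7]1>>O=[S:4]=[O:7].Brc1ccc([C:9](=[CH2:5])[CH:3]=[CH2:6])cc1`

The pair shown is made of two reactions of a single class: from left to right as drawn, a retro-hetero-Diels-Alder loss of sulfur dioxide from a sultine to a diene each time.

The hydrogen member and the 4-bromophenyl member differ at one position: C9 bears a hydrogen atom in the hydrogen member and a 4-bromophenyl group in the 4-bromophenyl member. On the left-hand side of each reaction stands one molecule, a ring of six atoms that runs S4, C5, C9, C3, C6, O7 and closes back on S4. Outside the ring, S4 carries a doubly bonded oxygen atom, and within the ring a carbon-carbon double bond joins C9 and C3. On the right-hand side stand two molecules: sulfur dioxide, made up of S4, O7 and the oxygen atom from outside the ring, and an open-chain diene running C5, C9, C3, C6. In both reactions C5-S4 breaks and C6-O7 breaks. C5-C9 rises to a double bond, C3-C6 rises to a double bond, O7-S4 rises to a double bond, and C9-C3 drops to a single bond. The changed group sits on C9 on each side, directly on an atom whose bonds change: on the left-hand side at a ring carbon of the C9-C3 double bond, next to C5, and on the right-hand side at an inner carbon of the diene, between C5 and C3.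

Reaction energies are ranked with their signs, the more negative being the lower, and not ranked at 1.0 kcal/mol or less apart; only the level changes; the reaction energies stay electronic and in the gas phase; the four numbers rest on the structures optimised at B3LYP-D3(BJ)/def2-SVP; both reaction energies are defined alike: the difference between the separate, relaxed molecules of the two sides, with the left-hand side subtracted.

At M06-2X/def2-TZVP, 11.5 kcal/mol is computed as the reaction energy of the hydrogen member, 12.3 kcal/mol as that of the 4-bromophenyl member, 0.8 kcal/mol from each other: no lower member is named.

Taken at ωB97M-V/def2-TZVP, the reaction energy is 8.8 kcal/mol in the hydrogen member's case and 9.9 kcal/mol in the 4-bromophenyl member's: the hydrogen member is lower in reaction energy by 1.1 kcal/mol.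

Subtracting the hydrogen member's reaction energy from the 4-bromophenyl member's gives the energy of a formal exchange: the 4-bromophenyl member's reaction forwards, the hydrogen member's backwards.

Between M06-2X/def2-TZVP and ωB97M-V/def2-TZVP the shifts in reaction energy are -2.7 kcal/mol for the hydrogen member, -2.4 kcal/mol for the 4-bromophenyl member: the difference goes from +0.8 kcal/mol to +1.1 kcal/mol, a change of 0.3 kcal/mol.

In this class, where 240 pairs of 221 reactions are counted, a pair's difference changes by a median of 0.2 kcal/mol, against 1.9 kcal/mol for a reaction energy alone, both as sizes; in eight pairs out of ten the change is 0.7 kcal/mol or less; a lower member is named at M06-2X/def2-TZVP in 108 pairs; at ωB97M-V/def2-TZVP that member stays lower in 101, gives way in none, and the call is too close in 7; this pair was itself counted.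

Looking ahead to the next pair of this class, carry the difference at M06-2X/def2-TZVP over unchanged; eight times out of ten the difference at ωB97M-V/def2-TZVP lies within 0.7 kcal/mol of that; the ranking is kept in 101 of 108 ranked pairs; the 0.2 kcal/mol of a difference compares with 1.9 kcal/mol for a reaction energy on its own: at least double; whether either level is right in itself, these counts do not say.

This pair's own difference changes by 0.3 kcal/mol between the two settings, within the rule's 0.7 kcal/mol; and a ranking is possible at ωB97M-V/def2-TZVP (the hydrogen member lower) but not at M06-2X/def2-TZVP.

How often such an estimate holds was counted on some computed cases of the class; for further cases it may hold less often.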